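The groups next to the metal come first, so here is the whole step: `Fc1cc2c(nnn2CC2CC2)[c:4]([I:1])c1.[Cu:3]<-1([O:2]C)<-[n]2ccccc2-c2[n]1cccc2>>[Cu:3]<-1([c:4]2c3nnn(CC4CC4)c3cc(F)c2)([O:2]C)([I:1])<-[n]2c(-c3[n]1cccc3)cccc2`. At the start Cu3 holds bipyridine and methoxide. The other partner is a benzotriazole with fluorine on its benzene ring, a cyclopropylmethyl group on a triazole nitrogen, and I1 on C4, the ring carbon beside the ring fusion. The step is an oxidative addition of an aryl halide to a neutral copper complex. As drawn, Cu3-C4 and Cu3-I1 form while C4-I1 breaks. The origin of the energies and structures is OrbMol v2, which is a neural network potential.

The drawing leaves several things open, so I'll write them down as questions. Do the partners start as separate molecules or as one unit? Is the aryl iodide already on the metal? Which spin state carries the step? How far has C4-I1 stretched at the transition state, and how much of the new bonding to Cu3 is in place by then? Does the angle at Cu3 open up on the way to the end?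

Taking those in order: the two drawn molecules make up a single complex at the start. The aryl halide is not yet bound to Cu3 at the start, and its approach is part of the climb. The complex was computed as a singlet throughout.

Now the shape, starting with the bond that breaks. C4-I1 is 2.08 Å in the reactant form, 2.28 Å at the transition state and 3.05 Å in the product form. Next come the bonds that form. Cu3-C4 is 2.07 Å at the saddle point and 1.89 Å in the product form. At the saddle point Cu3-I1 is 2.57 Å, in the product form 2.50 Å. Then the geometry around the metal. At the saddle point the angle C4-Cu3-I1 is 58°, in the product form 87°. The angle O2-Cu3-C4 passes from 98° at the saddle to 88° in the product form. Cu3-O2 runs from 1.90 Å at the saddle to 1.83 Å in the product form.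

Energies last, with a note on how they were obtained. OrbMol v2 was fitted to ωB97M-V/def2-TZVPD; a small network trained at this level on like steps corrected the electronic energies. Here is the profile, point by point. The measure is gas-phase electronic energy, from the starting form. The path crosses a saddle point 27.8 kcal/mol above the start. Just one starting arrangement and conformer of the partners was followed. The second minimum sits 17.2 kcal/mol above the first. The product form then faces 10.6 kcal/mol for the reverse step.

Copper holds one nitrogen of the chelating ligand only loosely at the end of this step.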